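The reactant `C[O:3][N:2](O)[O:5][CH2:6]C` is built around one nitrogen, N2, that carries three oxygens by single bonds. One is a hydroxyl oxygen, which stays where it is. One is O3, which bears a methyl group. The third is O5, which bears an ethyl group through its methylene carbon C6. The products are the ether `C[CH2:6][O:3]C` and `[O:5]=[N:2]O`. Setting the two sides next to each other shows what has to change. C6-O3 forms. C6-O5 breaks. N2-O3 breaks. N2-O5 rises to a double bond. In effect the ethyl group changes hands between two oxygens that sit on the same nitrogen, and the four reacting atoms O3, N2, O5 and C6 make up a ring of four at the transition state.

What would one expect from the drawings alone? The forecaster reasoned that single bonds between nitrogen and oxygen are weak and stretch easily. It reasoned that the double bond growing toward O5 should push nitrogen to let go of O3 early. The forecaster thought that C6 would need to take on cation-like character before O3 could bond to it, and that a primary carbon would do this reluctantly. It therefore expected the new bond to carbon to be long at the transition state, and it expected the break at nitrogen to be the further along of the two. To the forecaster, an alkyl group handed over within a ring of four, attacked from the side its leaving oxygen departs from, should carry a large barrier even with a strongly favourable energy balance.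

Now the geometry of the saddle point. For the ethyl carbon and its two oxygens the calculation finds that C6-O3 at the transition state, 2.28 Å, and C6-O5, 2.29 Å, are about the same. At nitrogen the calculation places N2-O3 at 1.63 Å at the transition state. On the forming bond: the forecast of 2.05 Å for C6-O3 is 0.23 Å shorter than the calculated value. On the bond from nitrogen to the methoxy oxygen: the forecast of 1.85 Å for N2-O3 is 0.22 Å longer than the calculated value.

Lengths say where the atoms sit; how far each bond has changed needs bond orders, and by bond order is meant the Wiberg bond order in the IAO basis, by charge the IAO charge, at B3LYP-D3(BJ)/def2-SVP on the data set's geometries. On the two bonds of O3: C6-O3 has made 33% of its change in bond order at the transition state, and N2-O3 has made 31% of its change in bond order. On the old bond of the ethyl carbon: C6-O5 has made 64% of its change in bond order. Among the bonds of the ring, C6-O5 is further along than C6-O3 at the transition state, and at the transition state, C6-O5 is further along than N2-O3. For the fourth side of the ring the calculation gives a bond order of 1.37 for N2-O5 at the transition state. On the pair that meets at O3: the blind forecast that N2-O3 would be further along than C6-O3 at the transition state does not hold: at the transition state, C6-O3 and N2-O3 are about equally far along. Where does the saddle point stand between the two sides? By the calculation, on average the three forming and breaking bonds stand at 43% of their change in bond order at the transition state, and the saddle point is central.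

Does the ethyl carbon look like a cation there? The calculation finds C6 with a charge of -0.08 e at the transition state, flanked by O5 with a charge of -0.42 e and O3 with a charge of -0.32 e.

That leaves the energies. For these, energies are given in electronic energy at B3LYP-D3/TZVP in the gas phase, unless something else is named, and a barrier is counted from the reactant as the data set optimised it on its own. The RGD1 data set reports no path followed from this saddle point at a DFT level; it assigned the saddle point to this reaction with a trained classifier; the energies, at B3LYP-D3/TZVP, are the set's own, and the bond orders and charges are ours, at B3LYP-D3(BJ)/def2-SVP on the set's geometries. For the forward step the calculation gives a 55.9 kcal/mol barrier in electronic energy at B3LYP-D3/TZVP in the gas phase (above the reactant as the data set optimised it on its own). On the height of that climb: the blind forecast of 42.0 kcal/mol for the barrier in electronic energy at B3LYP-D3/TZVP in the gas phase (above the reactant as the data set optimised it on its own) lies 13.9 kcal/mol under the calculated value. Comparing the two sides, the calculation gives a -27.5 kcal/mol reaction energy in electronic energy at B3LYP-D3/TZVP in the gas phase (between the molecules of the two sides, each as the data set optimised it on its own). For the way back the calculation gives a reverse barrier of 83.4 kcal/mol in electronic energy at B3LYP-D3/TZVP in the gas phase (above the separate products, each as the data set optimised it on its own).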